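`C[O:2][C@@:4]1(C[N+](=O)[O-])[N:6]=[N:3]1`

Start with the bonds: C4-N6 and C4-N3 have to break, and no new bond is drawn, in this reaction: `C[O:2][C@@:4]1(C[N+](=O)[O-])[N:6]=[N:3]1>>C[O:2][C:4]C[N+](=O)[O-].[N:6]#[N:3]`. What do you see on the left? C4 carries the methoxy oxygen O2 and a methylene carbon bearing the nitro group, and it closes a three-membered ring with N6 and N3. N6-N3 is drawn double in that ring and triple in the dinitrogen on the right. On the right, C4 keeps just two bonds, one to O2 and one to the methylene carbon.

As drawn, from left to right, this step is a loss of dinitrogen from a diazirine to a carbene.

So what is open? How high is the saddle point between the two sides, what reaction energy separates them, and how far do those numbers differ from one level to another? You need to know where the structures come from. The saddle point and the minima on both sides were optimised at B3LYP-D3(BJ)/def2-SVP, and every other level you meet here is a single point on those geometries.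

Energies are given in electronic energy at B3LYP-D3(BJ)/def2-SVP in the gas phase, unless something else is named, and a barrier is counted from the reactant at its lowest located minimum. How high is the saddle point at the geometry's own level? The calculation gives a barrier in electronic energy above the reactant at its lowest located minimum at B3LYP-D3(BJ)/def2-SVP in the gas phase that comes to 26.1 kcal/mol. Beside it stands a 3.7 kcal/mol reaction energy in electronic energy between the separate, relaxed molecules of the two sides at B3LYP-D3(BJ)/def2-SVP in the gas phase.

Now leave the dispersion term out, and you are at B3LYP/def2-SVP. For the step you get a barrier in electronic energy above the reactant at its lowest located minimum at B3LYP/def2-SVP//B3LYP-D3(BJ)/def2-SVP in the gas phase that comes to 26.9 kcal/mol. The two sides are separated by a 1.2 kcal/mol reaction energy in electronic energy between the separate, relaxed molecules of the two sides at B3LYP/def2-SVP//B3LYP-D3(BJ)/def2-SVP in the gas phase. What does the dispersion term do to the barrier? At B3LYP-D3(BJ)/def2-SVP, in electronic energy, the D3(BJ) dispersion term moves the barrier, counted from the reactant at its lowest located minimum, by 0.9 kcal/mol, which counts as about the same.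

What happens with another basis set? Take B3LYP/6-31G(d). Here you meet a barrier in electronic energy above the reactant at its lowest located minimum at B3LYP/6-31G(d)//B3LYP-D3(BJ)/def2-SVP in the gas phase that comes to 25.0 kcal/mol. The two sides now stand apart by a 0.5 kcal/mol reaction energy in electronic energy between the separate, relaxed molecules of the two sides at B3LYP/6-31G(d)//B3LYP-D3(BJ)/def2-SVP in the gas phase. Going from B3LYP-D3(BJ)/def2-SVP to B3LYP/6-31G(d)//B3LYP-D3(BJ)/def2-SVP, in electronic energy in the gas phase, lowers the barrier, counted from the reactant at its lowest located minimum, by 1.1 kcal/mol.

Turn now to M06-2X/6-311+G(d,p). What does the saddle point cost there? On those geometries you get a barrier in electronic energy above the reactant at its lowest located minimum at M06-2X/6-311+G(d,p)//B3LYP-D3(BJ)/def2-SVP in the gas phase that comes to 31.3 kcal/mol. With it goes a 1.8 kcal/mol reaction energy in electronic energy between the separate, relaxed molecules of the two sides at M06-2X/6-311+G(d,p)//B3LYP-D3(BJ)/def2-SVP in the gas phase. Going from B3LYP-D3(BJ)/def2-SVP to M06-2X/6-311+G(d,p)//B3LYP-D3(BJ)/def2-SVP, in electronic energy in the gas phase, raises the barrier, counted from the reactant at its lowest located minimum, by 5.2 kcal/mol.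

Then swap the basis set for the one in M06-2X/def2-TZVP. You now have a barrier in electronic energy above the reactant at its lowest located minimum at M06-2X/def2-TZVP//B3LYP-D3(BJ)/def2-SVP in the gas phase that comes to 30.5 kcal/mol. The two sides are set apart by a 1.0 kcal/mol reaction energy in electronic energy between the separate, relaxed molecules of the two sides at M06-2X/def2-TZVP//B3LYP-D3(BJ)/def2-SVP in the gas phase. Going from B3LYP-D3(BJ)/def2-SVP to M06-2X/def2-TZVP//B3LYP-D3(BJ)/def2-SVP, in electronic energy in the gas phase, raises the barrier, counted from the reactant at its lowest located minimum, by 4.4 kcal/mol.

One level remains: PBE0-D3(BJ)/def2-TZVP. Your saddle point stands there with a barrier in electronic energy above the reactant at its lowest located minimum at PBE0-D3(BJ)/def2-TZVP//B3LYP-D3(BJ)/def2-SVP in the gas phase that comes to 29.0 kcal/mol. For the two sides you find a 6.5 kcal/mol reaction energy in electronic energy between the separate, relaxed molecules of the two sides at PBE0-D3(BJ)/def2-TZVP//B3LYP-D3(BJ)/def2-SVP in the gas phase. Going from B3LYP-D3(BJ)/def2-SVP to PBE0-D3(BJ)/def2-TZVP//B3LYP-D3(BJ)/def2-SVP, in electronic energy in the gas phase, raises the barrier, counted from the reactant at its lowest located minimum, by 2.9 kcal/mol.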